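`CO[C:2]1=[N:5][C@H:4](C2OCCO2)[CH2:6]1`

I look at the drawing. Each reactant holds a four-membered ring. Its atoms are C2, N5, C4 and C6. C2 carries the methoxy group and a double bond to N5. C6 is a plain methylene. C4 carries one hydrogen and the group that varies. That group is the whole change. `CO[C:2]1=[N:5][C@H:4](C2OCCO2)[CH2:6]1` has the dioxolanyl group on C4, and `COC1=N[C@H](c2ccco2)C1` has the 2-furyl group there. Both groups are five-membered rings. The dioxolanyl ring has two oxygens on its attachment carbon and single bonds throughout. The 2-furyl ring has one oxygen and two double bonds.

Now the step itself, drawn for the dioxolanyl member: `CO[C:2]1=[N:5][C@H:4](C2OCCO2)[CH2:6]1>>CO[C:2](/[N:5]=[CH:4]/C1OCCO1)=[CH2:6]`. I go through the bonds. C6-C4 breaks. C2-N5 drops to a single bond. N5-C4 rises to a double bond. C6-C2 rises to a double bond. The ring opens. C4 ends up as an imine carbon that still bears the group, and C6 ends up as a methylene end on C2. I commit to this: the changed group sits directly on an atom of the breaking bond.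

What might that group do? The forecaster reasoned that C4 would be partway to a planar imine carbon at the transition state. It expected a group able to overlap with the emerging orbital on C4 to help there. The forecaster judged that the 2-furyl group could align with that orbital and that the dioxolanyl group could offer only weak help. It expected the 2-furyl member to have the lower barrier.

Unless something else is named, an energy here is an electronic energy at ωB97M-V/def2-TZVP on geometries from B3LYP-D3(BJ)/def2-SVP in the gas phase, and a barrier is counted from the reactant at its lowest located minimum. The blind forecast that the 2-furyl member would have the lower barrier holds: the barrier in electronic energy above the reactant at its lowest located minimum at ωB97M-V/def2-TZVP//B3LYP-D3(BJ)/def2-SVP in the gas phase for the 2-furyl member, 33.5 kcal/mol, is lower than that for the 1,3-dioxolan-2-yl member, 41.4 kcal/mol. On the gap between the two members, the blind forecast of 4.0 kcal/mol for the gap by which the 2-furyl member would lie below the other, both barriers taken in electronic energy above the reactant at its lowest located minimum at ωB97M-V/def2-TZVP//B3LYP-D3(BJ)/def2-SVP in the gas phase, came out 3.9 kcal/mol too small. I write the difference down once more, from one member to the other. In the calculation, the barrier in electronic energy above the reactant at its lowest located minimum at ωB97M-V/def2-TZVP//B3LYP-D3(BJ)/def2-SVP in the gas phase of the 2-furyl member lies 7.9 kcal/mol below that of the 1,3-dioxolan-2-yl member.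

Next I look at each transition state. Bond orders are Wiberg bond orders in the IAO basis and charges are IAO charges, at B3LYP-D3(BJ)/def2-SVP. The group stands on C4. The bond to ask about is C6-C4, and then the charges at its two ends. The two members are about the same in the C6-C4 distance, the charge on C6 and the charge on C4, all at the transition state. I ask where each saddle point sits along the path. The transition state is central in both members.

Where does each step end? For the two open products, the calculation has it that the reaction energy in electronic energy between the separate, relaxed molecules of the two sides at ωB97M-V/def2-TZVP//B3LYP-D3(BJ)/def2-SVP in the gas phase for the 1,3-dioxolan-2-yl member, 9.1 kcal/mol, is higher than that for the 2-furyl member, 1.6 kcal/mol.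

One comparison remains. The computed geometries carry barriers of their own: the barrier in electronic energy above the reactant at its lowest located minimum at B3LYP-D3(BJ)/def2-SVP in the gas phase for the 1,3-dioxolan-2-yl member, 38.1 kcal/mol, is higher than that for the 2-furyl member, 27.4 kcal/mol.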